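The forecaster had the two drawn structures, the list of bonds that change, and the name of the method. It had no geometry and no energy from the calculation. The reaction is `[H]/N=[C:4](N)/[C:8](=N\[H])[C:6](/O)=[CH:7]/C>>[H]/N=[C:4](\N)[CH:7](C)[C:6](O)=[C:8]=N`. As drawn, one molecule gives one molecule. The amidine carbon C4 is bonded to C8 in the reactant and to C7 in the product. C8-C4 breaks and C4-C7 forms. C6 sits between C8 and C7 and bears the hydroxyl group. In the reactant C6-C7 is drawn as a double bond, and it drops to a single bond. C6-C8 is drawn single in the reactant, and it rises to a double bond. C7, which carries the methyl group, is a saturated carbon in the product. The four reacting atoms C4, C8, C6 and C7 make up a ring of four atoms at the transition state.

The forecaster reasoned that C4 would have to bridge C8 and C7 at once, with both partial bonds stretched. It reasoned that such a shift of a carbon group should be difficult, because the geometry would force poor overlap at both contacts. The forecaster thought that the two nitrogens on C4 could share whatever charge or spin builds up there, and that the hydroxyl group and the imine nitrogen could steady the chain. A high barrier was expected all the same. The forecaster judged that the product should lie above the reactant, because the conjugation between the amidine and the imine would be lost and a cumulated unit would take its place. The forecaster concluded that the transition state would therefore be late. The forming bond was expected to be the shorter of the two partial bonds.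

Now the geometry of the saddle point. The calculation gives C4-C7 at 2.04 Å and C8-C4 at 1.97 Å at the transition state. The forecast that the forming bond would be the shorter of the two does not hold. For the electronic side of that picture, the charges are IAO charges and the bond orders are of Wiberg's kind, in the IAO basis, at B3LYP-D3(BJ)/def2-SVP on the data set's geometries. The two partial bonds to the migrating carbon show a bond order of 0.45 for C4-C7 at the transition state and a bond order of 0.44 for C8-C4. In the chain the calculation gives a bond order of 1.40 for C6-C8 and a bond order of 1.24 for C6-C7. On the average over the two bonds to C4: the two forming and breaking bonds have made 50% of their change in bond order on average. The charges there are a charge of 0.21 e on C4, a charge of 0.11 e on C8 and a charge of -0.12 e on C7.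

That leaves the energies. A word on convention: what follows is electronic energy at B3LYP-D3/TZVP in the gas phase wherever nothing else is named, with each barrier counted from the reactant as the data set optimised it on its own. The saddle point and the energies, at B3LYP-D3/TZVP, come from the RGD1 data set, which assigned the saddle point to this reaction with a trained classifier and reports no path followed from it at a DFT level; ours, on the data set's geometries, are the bond orders and charges, at B3LYP-D3(BJ)/def2-SVP. For the forward step the calculation gives a barrier of 85.3 kcal/mol in electronic energy at B3LYP-D3/TZVP in the gas phase (above the reactant as the data set optimised it on its own). Between the two sides it gives a reaction energy of 16.5 kcal/mol in electronic energy at B3LYP-D3/TZVP in the gas phase (between the molecules of the two sides, each as the data set optimised it on its own). For the way back it gives a reverse barrier of 68.8 kcal/mol in electronic energy at B3LYP-D3/TZVP in the gas phase (above the product as the data set optimised it on its own).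

The verdicts follow, item by item. On the forming bond: the blind forecast of 2.05 Å for C4-C7 at the transition state is 0.01 Å longer than the calculated value and counts as a hit. On the breaking bond: the forecast of 2.25 Å for C8-C4 is 0.28 Å longer than the calculated value. On the position of the saddle point: the blind forecast that the transition state would be late does not hold: this is a central transition state. On the height of the barrier: the blind forecast of 43.0 kcal/mol for the barrier in electronic energy at B3LYP-D3/TZVP in the gas phase (above the reactant as the data set optimised it on its own) lies 42.3 kcal/mol under the calculated value.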